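I begin with what the forecaster could see. It had the two drawn structures, the list of bonds that change, and the question. It had no number from any calculation.

I read the structures myself. The reactant is `C/[CH:4]=[CH:9]\[C:5](N)=[CH:8]/N`, the product `C[C@H:4]1[CH:9]=[C:5](N)[C@@H:8]1N`. Four carbons matter: C4, C9, C5 and C8. C4 bears a methyl group. C5 and C8 each bear an amino group. C8-C4 forms, and that gives a ring of four atoms. C9-C4 drops to a single bond. C5-C8 drops to a single bond. C5-C9 rises to a double bond. One molecule goes in, one molecule comes out.

Now the forecaster's reasoning on the barrier. The forecaster reasoned that a closure to a four-membered ring should be costly. It reasoned that both ends of the four-carbon unit would have to twist out of conjugation. It thought that the ends would have to come within bonding distance while the pi system was still largely intact. The forecaster held that the two amino groups would make the closure somewhat easier. The forecaster argued that the methyl group on C4 would make it harder. The forecaster assumed that these effects would roughly cancel, so that the barrier should stay near that of the unsubstituted case.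

Next its reasoning on the new bond. The forecaster pictured the two ends as wide apart in the reactant and at a normal single-bond length in the product. It expected a partly made bond at the saddle point, with a length in between.

On the look of the transition state, the forecaster judged that the twisting of the pi system would govern it, and that the new sigma bond should still be incomplete there. It guessed central.

I turn to the calculation, geometry before energy. The saddle point shows C8-C4 measuring 2.29 Å at the transition state. A word on the quantities that come next: the bond orders are of Wiberg's kind, in the IAO basis and the charges are IAO charges, at B3LYP-D3(BJ)/def2-SVP on the data set's geometries. The calculation gives C8-C4 with a bond order of 0.49 at the transition state. On how far that bond has come: C8-C4 has made 47% of its change in bond order. Around the ring the calculation gives C5-C8 with a bond order of 1.21, C5-C9 with a bond order of 1.49 and C9-C4 with a bond order of 1.34.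

Now I need energies, and a convention for them: the level is B3LYP-D3/TZVP in the gas phase and the energies are given in electronic energy, unless something else is named; a barrier is counted from the reactant as the data set optimised it on its own. The energies are the RGD1 data set's own, at B3LYP-D3/TZVP; the set assigned the saddle point to this reaction with a trained classifier and reports no path followed from it at a DFT level; bond orders and charges are ours, at B3LYP-D3(BJ)/def2-SVP on the data set's geometries. The calculation gives a barrier of 50.1 kcal/mol in electronic energy at B3LYP-D3/TZVP in the gas phase (above the reactant as the data set optimised it on its own). Between the two sides it gives a reaction energy of 9.0 kcal/mol in electronic energy at B3LYP-D3/TZVP in the gas phase (between the molecules of the two sides, each as the data set optimised it on its own). For the back reaction it gives a reverse barrier of 41.1 kcal/mol in electronic energy at B3LYP-D3/TZVP in the gas phase (above the product as the data set optimised it on its own).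

I take the verdicts one by one. On the barrier: the blind forecast of 38.0 kcal/mol for the barrier in electronic energy at B3LYP-D3/TZVP in the gas phase (above the reactant as the data set optimised it on its own) came out 12.1 kcal/mol too low. On the length of the new bond: the blind forecast of 2.15 Å for C8-C4 at the transition state came out 0.14 Å too short, which counts as a hit. On the look of the saddle point: the blind forecast that the transition state would be central holds: the transition state is central.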